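`O=[C:9]=[O:5].N#[C:4][CH:3]=O`

As drawn, the reacting carbon C3 of formyl cyanide, `N#[C:4][CH:3]=O`, is a formyl carbon that carries one hydrogen and a doubly bonded oxygen, and its neighbour C4 is the carbon of a cyano group; the other molecule, carbon dioxide, `O=[C:9]=[O:5]`, offers its central carbon C9 and O5, one of the two oxygens doubly bonded to it. The step as a whole is `O=[C:9]=[O:5].N#[C:4][CH:3]=O>>N#[C:4][C:9](=O)[O:5][CH:3]=O`. The steps classed with this one are steps that start from two molecules, taken from a public data set and computed anew; they share one pattern of bonds with it: a carbon-carbon bond forms, a carbon-oxygen bond forms, a carbon-carbon bond breaks and a carbon-oxygen double bond becomes a single bond. For the class it counts which bonds change and which of them share an atom, nothing else in the molecules; no member has more than 10 non-hydrogen atoms. The two molecules start as separate species, and the only carbon-carbon bond between the reacting atoms is the single bond that joins the formyl carbon to the cyano carbon. This C3-C4 bond breaks. The cyano carbon C4 is bound instead to the central carbon of carbon dioxide through the new C9-C4 bond, and the formyl carbon C3 is bound to O5 through the new C3-O5 bond. C9-O5 drops to a single bond in the same step. At the saddle point, C3, C4, C9 and O5 form a ring of four atoms. New in the product, `N#[C:4][C:9](=O)[O:5][CH:3]=O`, is the oxygen bridge O5 between two carbonyl carbons: C9 now bears the cyano group, and C3 bears O5 in place of it. The geometries come from B3LYP-D3(BJ)/def2-SVP; the barriers, electronic energies in the gas phase, count from the separated molecules. 57.0 kcal/mol at B3LYP-D3(BJ)/def2-SVP, 61.9 kcal/mol at ωB97M-V/def2-TZVP: this step's barrier moves by +4.9 kcal/mol between the two. For that change the class's median is +3.8 kcal/mol over 73 steps computed alike; eight of ten lie between +2.1 kcal/mol and +5.8 kcal/mol; this step lies inside that span. The barrier at ωB97M-V/def2-TZVP of a next step computed alike is estimated by its barrier at B3LYP-D3(BJ)/def2-SVP with the class's median added, give or take 2.0 kcal/mol: the sum lay that near in eight of ten or more of the steps counted. If nothing is added, this step's barrier at B3LYP-D3(BJ)/def2-SVP is 4.9 kcal/mol off the one at ωB97M-V/def2-TZVP; once the median is added the distance is 1.1 kcal/mol (the sum: 60.8 kcal/mol): within the allowance. This step is one of the 73 steps counted.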